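Start with what sits on the reacting atoms in `O=c1o[cH:1][cH:9][cH:3][cH:5]1.COC(=O)[C:6](NC(C)=O)=[CH2:8]>>COC(=O)[C@:6]1(NC(C)=O)[C@H:1]2OC(=O)[C@H:5]([CH:3]=[CH:9]2)[CH2:8]1`. The step drawn here, read from left to right, is a Diels-Alder reaction of a 2-pyrone with an alkene. The pyrone is `O=c1o[cH:1][cH:9][cH:3][cH:5]1`, a six-membered lactone ring. C1 is bonded to the ring oxygen and carries one hydrogen. C5 is bonded to the lactone carbonyl carbon and also carries one hydrogen. C9 and C3 stand between these two atoms, each with a hydrogen of its own. The alkene is `COC(=O)[C:6](NC(C)=O)=[CH2:8]`. Its C8 is a bare methylene end. Its C6 carries two groups: the methyl ester group, attached through its carbonyl carbon, and the acetamido group, attached through nitrogen.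

Two bonds form. C5-C8 joins the methylene end to the pyrone carbon beside the lactone carbonyl, and C1-C6 joins the disubstituted alkene carbon to the pyrone carbon beside the ring oxygen. C8-C6 drops to a single bond. In the pyrone as drawn with alternating bonds, C9-C1 drops to a single bond, C5-C3 drops to a single bond, and C3-C9 rises to a double bond.

The product is `COC(=O)[C@@:6]1(NC(C)=O)[CH2:8][C@H:5]2[CH:3]=[CH:9][C@@H:1]1OC2=O`, a bicyclic lactone. Its new six-membered carbocycle runs through C1, C9, C3, C5, C8 and C6, and the lactone oxygen and carbonyl carbon bridge C1 and C5. C6 now bears the ester group, the acetamido nitrogen, C1 and C8, and C8 is a methylene group linking C6 to C5.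

Barriers from the separated molecules, in electronic energy, in the gas phase, on geometries optimised at B3LYP-D3(BJ)/def2-SVP. Between B3LYP-D3(BJ)/def2-SVP and B3LYP-D3(BJ)/def2-TZVP this step's barrier moves by +5.7 kcal/mol: from 14.2 kcal/mol to 19.9 kcal/mol. Of its class 180 steps are computed alike: for them that move has a median of +4.8 kcal/mol, and eight of ten lie between +4.0 kcal/mol and +6.1 kcal/mol: this step lies inside that span. For a next step of this class computed alike: add the class's median to the barrier at B3LYP-D3(BJ)/def2-SVP and allow for 1.3 kcal/mol: in eight of ten or more of these steps the sum lay that near the barrier at B3LYP-D3(BJ)/def2-TZVP. This step's own two misses: 5.7 kcal/mol with nothing added, 0.9 kcal/mol with the median added (19.0 kcal/mol against 19.9 kcal/mol); the second is within the allowance. This step belongs to the 180 steps counted.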